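`O=C(C(F)(F)F)/[CH:9]=[S+:5]/[O-:8].FC[C:2]#[CH:7]`

The bonds of this step change in a ring of five atoms, C9, S5, O8, C2 and C7, in the reaction `O=C(C(F)(F)F)/[CH:9]=[S+:5]/[O-:8].FC[C:2]#[CH:7]>>O=C(C(F)(F)F)[C@@H:9]1[S:5][O:8][C:2](CF)=[CH:7]1`. As drawn, from left to right, this step is a 1,3-dipolar cycloaddition of a sulfine (a thiocarbonyl oxide) to an alkyne. This sulfine has two forms, and this step starts from the one with the larger group on carbon across from the oxygen; its barrier and reaction energy count from that form alone.

Three of the ring atoms come from the sulfine `O=C(/[CH:9]=[S+:5]/[O-:8])C(F)(F)F`. There C9 is doubly bonded to S5, S5 bears a formal positive charge, and O8, bonded to S5, bears a formal negative charge. C9 also carries a hydrogen and a carbonyl group, whose carbon holds a trifluoromethyl group. The other two ring atoms come from the alkyne `[CH:7]#[C:2]CF`, in which C2 and C7 are triply bonded. C7 is the terminal carbon with its hydrogen, and C2 carries the fluoromethyl group.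

Two bonds form as drawn. C9-C7 joins the carbon of the sulfine to the terminal carbon of the alkyne, and O8-C2 joins the oxygen to the carbon that bears the fluoromethyl group. C9-S5 drops to a single bond. C7-C2 is a double bond in the drawn ring, where the alkyne has a triple bond. The drawn product `O=C([C@H:9]1[CH:7]=[C:2](CF)[O:8][S:5]1)C(F)(F)F` carries no formal charges, and its ring holds C9 with the carbonyl group and C2 with the fluoromethyl group. The calculation has the carbonyl group on C9 s-cis at the transition state, its oxygen on the same side of its bond to C9 as the double bond C9-S5.

For the energies, here the level is B3LYP-D3(BJ)/def2-SVP in the gas phase, energies are told in electronic energy and a barrier is measured from the complex of the two partners, save where something else is named. For the bonds, bond orders are Wiberg bond orders in the IAO basis. The atoms to look at are C9 and C7, and O8 and C2. For these two pairs, 2% of the way along the stretch of the path in which the bonds change, the electronic energy at B3LYP-D3(BJ)/def2-SVP in the gas phase lies 7.5 kcal/mol above the complex of the two partners; C9-C7 measures 2.60 Å (bond order 0.07), O8-C2 measures 2.53 Å (0.06).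

Where on the path does the transition state lie? The transition state comes at 38% of the stretch of the path in which the bonds change. How high does the path stand at that transition state? The climb comes to a barrier of 15.8 kcal/mol above the complex of the two partners, in electronic energy at B3LYP-D3(BJ)/def2-SVP in the gas phase. Beside it stands a barrier of 24.1 kcal/mol above the complex of the two partners, in electronic energy at ωB97M-V/def2-TZVP//B3LYP-D3(BJ)/def2-SVP in the gas phase. How far have the bond changes come at that transition state? Judged by how far the bond changes have come at the transition state, 31% on average (under 40% early, over 60% late), the transition state is early; the per cent of the stretch says where it lies on the way, which is another measure. The path runs in one stage.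

The atoms to read again are C9 and C7, and O8 and C2. Next, 99% of the way along the stretch of the path in which the bonds change, the electronic energy at B3LYP-D3(BJ)/def2-SVP in the gas phase lies 38.9 kcal/mol below the complex of the two partners; C9-C7 measures 1.57 Å (bond order 0.97), O8-C2 measures 1.42 Å (1.00). At 99% of that stretch the path is not yet at its end: the energy there lies 18.7 kcal/mol above the minimum at the product end of the path. The calculation gives a reaction energy of -57.6 kcal/mol between the minima at the two ends of the path, in electronic energy at B3LYP-D3(BJ)/def2-SVP in the gas phase. Oxidised sulfur needs a larger basis than def2-SVP. This step's reaction energy is better taken from ωB97M-V/def2-TZVP, which on the same geometries gives -49.7 kcal/mol.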